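At the transition state of the step below, which oxygen lies closer to the proton it receives, and how high does the barrier lie?

The step, with its reacting atoms labelled, is `c1c(ccc([C@@H]2C=C(NC3CC(C)(C)CC(=O)C2=3)[C@]([O-:9])([NH2+:8]CCC)OCC(F)(F)F)c1)OC.c1[nH:6][c:5](=[O:4])ccc1>>C12CC(C)(CC(=O)C=2[C@@H](C=C(N1)[C@@](OCC(F)(F)F)([NH:8]CCC)[OH:9])c1ccc(cc1)OC)C.c1cc[c:5]([n:6]c1)[OH:4]`. The step is a proton relay via 2-pyridone that turns a zwitterionic tetrahedral adduct into the neutral one.

Read the left side first. In the substrate N8 carries a formal positive charge, with H8 and a propyl group on it, and O9 carries a formal negative charge. N8 and O9 stand on the same carbon, a tetrahedral centre that also bears a trifluoroethoxy group and a carbon of a six-membered nitrogen ring. The pyridone holds H6 on N6, and its C5 is bonded to both N6 and O4. On the right side both formal charges are gone: N8 has lost H8, O9 bears the former H6, O4 bears the former H8, and N6 bears no hydrogen.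

Two bonds form, O9-H6 and H8-O4, and two break, N8-H8 and N6-H6. The pyridone hands H6 to O9 and receives H8 at O4, so the two protons go opposite ways between the same two molecules.

Three questions arise from this. How long are the two nitrogen-hydrogen bonds at the transition state, compared with the reactant? Which oxygen has the closer contact there? What are the bond orders of the changing bonds?

The bonds that break show N8-H8 at 1.04 Å in the path's first minimum and an N6-H6 distance of 1.05 Å at the reactant end of the path. On the nitrogen side of the saddle point, N8-H8 in the transition state, 1.12 Å, is shorter than N6-H6, 1.34 Å. On the oxygen side of the same structure, O9-H6 in the transition structure, 1.16 Å, is shorter than H8-O4, 1.44 Å. The two new bonds show O9-H6 of length 0.99 Å in the path's last minimum and an H8-O4 distance of 1.00 Å at the path's product end.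

A second measure serves for the state of each bond: the Wiberg bond orders were taken from GFN2-xTB. Of the two new bonds, the saddle point has O9-H6 with a bond order of 0.50 at the saddle point and H8-O4 with a bond order of 0.22. Of the two bonds that break, it has N8-H8 with a bond order of 0.66 and N6-H6 with a bond order of 0.37. On the pyridone ring stands O4-C5 with a bond order of 1.37.

As for the energies, counting starts at the minimum on the reactant side, with gas-phase free energy (low modes after Grimme, 1 atm and 298 K), unless said otherwise; at the reactant end the molecules lie together as a single complex. The coordinates and energies were obtained with OrbMol v2 (a neural network potential). This step has a barrier of 2.1 kcal/mol. Its balance is a reaction energy of -1.6 kcal/mol, between the path's two minima, where the products stay together as one complex. The barrier is that of one starting conformer. The potential was built to copy ωB97M-V in def2-TZVPD. A shift fitted to DFT on similar steps lowered the energy of the saddle point by three tenths of a kcal/mol.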